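The first look goes to the drawing: `C[CH:9](C(=O)O)/[N:7]=[CH:8]\[CH3:4]>>C[C:9](C(=O)O)=[N+:7]=[CH-:8].[CH4:4]`. The forecaster thought of an imine coming apart into methane and a nitrile ylide.

Read the left side along its chain. C4 is a methyl carbon on the imine carbon C8, and C8 is double-bonded to N7. N7 is joined to C9, which carries a methyl group, a carboxylic acid group and H9. The right side has two separate molecules. One is a chain of C9, N7 and C8 with a positive nitrogen and a negative C8, and the other is methane, made of C4 and H9. So C4-C8 breaks, C9-H9 breaks, C4-H9 forms and C9-N7 gains double-bond character.

The forecaster reasoned that this trade would be very costly. It reasoned that a strong carbon-carbon single bond would be given up for a carbon-hydrogen bond in methane. It expected the other product to be a high-energy ylide with a formal carbanion at C8. The forecaster judged that the groups on C9 would offer too little help to offset that cost. The forecaster expected a strongly uphill step, and it judged the barrier by comparison with alkane extrusions from closed-shell molecules. Because the step would be so uphill, the transition state should resemble the products. The forecaster expected C4-C8 to be stretched along its dissociation. It expected H9 to be substantially transferred to C4, with the new bond stretched but clearly formed. The forecaster concluded that the transition state would be late.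

Now to the calculation, and to the question a chemist asks first: how high is the climb? Unless something else is named, an energy here is an electronic energy at B3LYP-D3(BJ)/def2-SVP in the gas phase, and a barrier is counted from the minimum at the reactant end of the path. One computed figure for the height is a barrier in electronic energy above the minimum at the reactant end of the path at M06-2X/def2-TZVP//B3LYP-D3(BJ)/def2-SVP in the gas phase that comes to 88.7 kcal/mol. A second figure is a barrier in electronic energy above the minimum at the reactant end of the path at ωB97M-V/def2-TZVP//B3LYP-D3(BJ)/def2-SVP in the gas phase that comes to 89.0 kcal/mol. The figure that goes with the optimised structures themselves is a barrier in electronic energy above the minimum at the reactant end of the path at B3LYP-D3(BJ)/def2-SVP in the gas phase that comes to 82.6 kcal/mol. The blind forecast of 95.0 kcal/mol for the barrier in electronic energy above the minimum at the reactant end of the path at B3LYP-D3(BJ)/def2-SVP in the gas phase was 12.4 kcal/mol too high. The step as a whole comes with a reaction energy in electronic energy between the minima at the two ends of the path at B3LYP-D3(BJ)/def2-SVP in the gas phase that comes to 34.4 kcal/mol.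

From energies we turn to the structures, beginning with the carbon-carbon bond that has to go. The starting imine has C4-C8 measuring 1.50 Å at the reactant end of the path. The saddle point has C4-C8 measuring 2.22 Å at the transition state. The forecast of 2.25 Å for C4-C8 was 0.03 Å too long, which counts as a hit.

The new bond to the methyl carbon is the next one to look at. Finished methane has C4-H9 measuring 1.10 Å at the product end of the path. The saddle point has C4-H9 measuring 1.37 Å at the transition state. The forecast of 1.45 Å for C4-H9 was 0.08 Å too long, which counts as a hit.

The hydrogen's old bond completes the set of lengths, with C9-H9 measuring 1.11 Å at the reactant end of the path and then C9-H9 measuring 1.45 Å at the transition state.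

Lengths alone leave open how far each bond has come, so bond orders and charges are worth reading as well. Charges are IAO charges and bond orders are Wiberg bond orders in the IAO basis. The saddle point carries C4-H9 with a bond order of 0.52 at the transition state, C4-C8 with a bond order of 0.38 and C9-H9 with a bond order of 0.41. The bond order of C4-C8 at the transition state, 0.38, and that of C9-H9, 0.41, are about the same. The remaining bond in play has C9-N7 with a bond order of 1.11 at the transition state.

The charges on the atoms around the moving hydrogen come next. The methyl carbon that receives it has C4 with a charge of -0.42 e at the reactant end of the path and then C4 with a charge of -0.53 e at the transition state. The hydrogen itself appears as H9 with a charge of 0.11 e at the reactant end of the path and then H9 with a charge of 0.14 e at the transition state. The carbon it departs from appears as C9 with a charge of -0.04 e at the reactant end of the path and then C9 with a charge of -0.04 e at the transition state.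

That leaves the question of where on the path the saddle point stands. C4-H9 stands at 53% of its change in bond order, C4-C8 stands at 63% of its change in bond order, and C9-H9 stands at 55% of its change in bond order. The three forming and breaking bonds have made 57% of their change in bond order on average. The same structure has a synchronicity of 0.95 at the transition state. The blind forecast that the transition state would be late does not hold: the transition state is central. B3LYP-D3(BJ)/def2-SVP puts this step's reaction energy too low: on the same geometries ωB97M-V/def2-TZVP gives +41.7 kcal/mol.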